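Look at the groups on the reacting atoms in `CC[C@@:1]1(CC(=O)OC)[CH2:5][C:7](=O)[O:4]1>>CC[C:1](CC(=O)OC)=[O:4].O=[C:7]=[CH2:5]`: C1 carries an ethyl group and a methylene bearing a methyl ester, C5 is a bare methylene, C7 carries a carbonyl oxygen, and O4 links C1 to C7.

As drawn, from left to right, this step is a [2+2] cycloreversion of a beta-lactone to a ketene and a carbonyl compound.

The ring of the reactant `CC[C@@:1]1(CC(=O)OC)[CH2:5][C:7](=O)[O:4]1` has four atoms: C1, C5, C7 and O4. C1 is drawn with a defined configuration. The product side holds two separate molecules. One is `CC[C:1](=[O:4])CC(=O)OC`, a beta-keto ester, in which C1 is the ketone carbon, bonded to the ethyl group and to the methylene of the ester arm. The other is ketene, `[CH2:5]=[C:7]=O`, built from C5, C7 and the carbonyl oxygen of C7. Two bonds break, C5-C1 and O4-C7. No pair of atoms that was apart in the reactant is joined in the products. C1-O4 rises to a double bond, and this is the carbonyl group of the ketone. C5-C7 rises to a double bond, and this is the carbon-carbon double bond of the ketene. The ketone carbon C1 has three neighbours, and the keto ester has no stereocentre as drawn.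

A reaction energy is the difference between the separate, relaxed molecules of the two sides; only the level of the energy changes: the geometries are those of B3LYP-D3(BJ)/def2-SVP; the energies are electronic, in the gas phase.

This step's reaction energy reads 29.4 kcal/mol at B3LYP-D3(BJ)/def2-SVP and 30.4 kcal/mol at ωB97M-V/def2-TZVP, a shift of +1.0 kcal/mol.

For this class (167 counted steps), the median shift is +1.3 kcal/mol and eight of ten fall between 0.0 kcal/mol and +1.8 kcal/mol; among those counted, this step lies inside that span.

As to a further step of the class, the class's rule gives its reaction energy at ωB97M-V/def2-TZVP as the one at B3LYP-D3(BJ)/def2-SVP plus 1.3 kcal/mol; the margin is 1.3 kcal/mol, that span's farthest reach from its median; the margin is on the shift between the two levels alone, not on how accurate either level is.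

Applied to this step, the rule turns 29.4 kcal/mol into 30.7 kcal/mol (plus 1.3 kcal/mol), where ωB97M-V/def2-TZVP gives 30.4 kcal/mol; 0.3 kcal/mol apart, inside the margin.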